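`O=[C:7]1CC[N:1]1[CH3:6]`

Which groups sit on the reacting atoms? N1 has three neighbours: the methyl carbon C6, the carbonyl carbon C7 and a ring methylene carbon. It carries no hydrogen and no formal charge. C6 bears three hydrogens, and H6 is one of them. C7 bears a doubly bonded oxygen and, on its other side, a second ring methylene carbon.

The step is drawn as `O=[C:7]1CC[N:1]1[CH3:6]>>O=[C:7]1CC[NH+:1]1[CH2-:6]`.

The bonds that change in this step: a hydrogen-nitrogen bond forms and a carbon-hydrogen bond breaks; the members of its class, steps that start from one molecule, drawn from two public data sets and recomputed here, share this pattern. For the class it counts which bonds change and which of them share an atom, nothing else in the molecule; no member has more than 9 non-hydrogen atoms.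

What kind of molecule is the reactant? It is a neutral cyclic amide, and its ring has four members: one nitrogen and three carbons.

Which atoms exchange a partner? H6 is the atom shared by both changing bonds. C6-H6 breaks and N1-H6 forms. C6 and N1 are directly bonded in the reactant. The hydrogen shifts between neighbouring atoms.

What is new in the product? N1 now bears the former H6 and a formal positive charge, with four bonds in all. C6 is a methylene end with two hydrogens and a formal negative charge. The product is an ylide, neutral overall, with opposite charges on adjacent atoms, and an isomer of the reactant.

Both barriers count from the minimum at the reactant end of the path, at B3LYP-D3(BJ)/def2-SVP, with geometries and harmonic frequencies of that level, as an ideal gas at 298.15 K and 1 atm; in this class one molecule passes through the saddle point. The Gibbs free energy of activation is the electronic barrier plus the changes in zero-point energy and thermal enthalpy, plus the entropy term, which is minus the temperature times the change in entropy. The electronic barrier of this step, 99.3 kcal/mol, becomes 95.0 kcal/mol in free energy: the correction amounts to -4.3 kcal/mol. A lone molecule gives up neither its translation nor much of its rotation on the way up, so the entropy term stays small: -0.4 kcal/mol.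

The class is counted over 197 steps: their median correction is -3.7 kcal/mol, and four in five of them fall between -4.4 kcal/mol and -3.0 kcal/mol; the step told here lies inside that range. With only the electronic barrier of a further step in hand: take off 3.7 kcal/mol, keep 0.7 kcal/mol as margin; at least four of five counted steps lay inside. What the median correction gives here, 95.6 kcal/mol, misses the computed 95.0 kcal/mol by 0.6 kcal/mol: inside the margin.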